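`O=c1[nH]c(-c2nnn(c2)C2CC[N:2](CC2)CC)no1.C(=C)[CH2:1][Br:6]`

N2-C1 has to be made and C1-Br6 has to be broken in `O=c1[nH]c(-c2nnn(c2)C2CC[N:2](CC2)CC)no1.C(=C)[CH2:1][Br:6]>>C=C[CH2:1][N@+:2]1(CC)CC[C@H](n2cc(-c3noc(=O)[nH]3)nn2)CC1.[Br-:6]`. N2 is the ring nitrogen of the substrate and carries an ethyl group; C1 is the methylene carbon of the allyl bromide that bears Br6. In the product N2 holds four carbon neighbours and a formal positive charge, and Br6 stands alone as bromide. What happens here is a displacement of halide from an alkyl halide by a tertiary amine. A sceptic asks what has to be known ahead of any figure for this step. Which kind of energy is meant? From which zero is the count made? What has to be fixed for any number here is the setting: gas-phase electronic energy, with barriers counted from the isolated molecules, save where noted. The origin of the energies and geometries is OrbMol v2 (a neural network potential). How high, then, is the saddle point? The computation shows a 24.3 kcal/mol barrier in electronic energy above the separated molecules. Can bare electronic energy stand for the step on its own? The next kind of energy on hand is free energy, with low modes treated after Grimme. That treatment places each vibration between an oscillator and a free rotor, closer to the rotor the softer the vibration. Free energy (Grimme's treatment of low modes, at 298 K and 1 atm) in place of electronic energy lifts the barrier measured from the isolated molecules by 15.8 kcal/mol. In that kind of energy this step carries a 40.1 kcal/mol barrier in free energy above the isolated molecules. Now the count itself. Two partners offer a second zero: the pair that they form. How tall is the barrier seen from there? Seen from that pair, the step shows a 30.5 kcal/mol barrier in electronic energy above the complex of both partners. Counting from the two partners' complex instead of the separated molecules adds 6.2 kcal/mol to the electronic barrier. And in free energy, the same pair lies under a 32.2 kcal/mol barrier in free energy above the partners' complex. The path was traced from a single starting conformer. The potential approximates ωB97M-V/def2-TZVPD.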